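Take a look at this step: `C(c1cc(C(F)(F)F)cc(C(F)(F)F)c1)NC([C@]1(CC[C@@H]([N:2]([C@@H]2CCOC2)CCC[CH2:6][Br:5])C1)C(C)C)=O>>FC(c1cc(cc(C(F)(F)F)c1)CNC(=O)[C@]1(C(C)C)C[C@@H](CC1)[N+:2]1(CCC[CH2:6]1)[C@H]1COCC1)(F)F.[Br-:5]`. The forecaster's first thought on seeing these structures was about charge: two neutral centres would become a cation and an anion. The reaction is a cyclisation in which an amine expels bromide from its own chain. What can you read off the drawing? N2 carries two ring substituents and a four-carbon chain, and C6 is the terminal carbon of that chain, bonded to Br5. In the product, N2 bears a formal positive charge and Br5 stands alone as bromide.

How high should the barrier be? The forecaster reasoned that in the gas phase nothing would ease the developing charges, and that electrostatics alone would have to pay for their separation. Several features should lower the barrier. The forecaster judged that the amine nitrogen would be a fairly good nucleophile and that bromide would be a good leaving group. It reasoned that the primary carbon C6 would be open to attack. Two things should work the other way. The forecaster argued that the two ring substituents on N2 would make the forming quaternary centre costly. It reasoned that the short tether would bend the nitrogen, carbon and bromine arrangement away from linear and cost some overlap.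

And the lengths at the saddle point? The forecaster expected C6-Br5 to be stretched well beyond its normal length. It reasoned that in the gas phase bromide could leave only with strong participation from the nitrogen. N2-C6 should therefore be fairly advanced at the transition state.

Now you can turn to the calculation. Coordinates and energies stem from the neural network potential OrbMol v2. One note on the energies: the measure is gas-phase electronic energy, from the minimum on the reactant side. How high is the climb, then? The calculation comes to a barrier of 26.0 kcal/mol, and the blind forecast of 24.0 kcal/mol for the barrier lies 2.0 kcal/mol under the calculated value. The same step has a 0.3 kcal/mol reaction energy between the two end minima, the products lying together as an ion pair. The barrier rests on one starting conformer.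

What does the saddle point look like? The bond orders are of Wiberg's kind, by GFN2-xTB. The computed structure shows an N2-C6 bond order of 0.34 at the saddle point and a C6-Br5 bond order of 0.54.

Now take the two lengths one at a time. C6-Br5 breaks in this step. The structures show C6-Br5 at 1.95 Å at the path's start and a C6-Br5 distance of 2.52 Å at the saddle. The guess of 2.65 Å for C6-Br5 is 0.13 Å longer than the calculated value. N2-C6 forms in the same step. The structures give an N2-C6 length of 1.54 Å in the path's last minimum and an N2-C6 distance of 2.03 Å at the transition state. The guess of 2.05 Å for N2-C6 is 0.02 Å longer than the calculated value. The potential imitates ωB97M-V/def2-TZVPD. The reaction energy is uphill only because nothing solvates the ions in the gas phase: in a polar solvent such a ring closure runs downhill, to the ammonium salt.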